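The forecaster saw the structures, the bonds that change, the level and the medium. It saw no number of the calculation. I start where it started, with the drawing: `C[C@@]1(S(C)(=O)=O)C[C@@H:1]2[N:4]=[N:7][C@H:9]1[CH:2]=[N:8]2>>C[C@@]1(S(C)(=O)=O)C[CH:1]=[N:8][CH:2]=[CH:9]1.[N:7]#[N:4]`.

The step drawn here, read from left to right, is a retro-Diels-Alder loss of dinitrogen from the bicyclic adduct of an azine and an alkene.

I count the ring first. It has six atoms: the quaternary carbon, the methylene carbon, C1, N8, C2 and C9. The quaternary carbon carries a methyl group and a methylsulfonyl group, and it is bonded to C9. N4 and N7 bridge the ring from C1 to C9, with a double bond between them. C2 and N8 share the other double bond.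

Now the changes. C9-N7 breaks. N4-C1 breaks. N7-N4 rises to a triple bond, and N7 and N4 leave as dinitrogen. C9-C2 rises to a double bond. C1-N8 rises to a double bond. N8-C2 drops to a single bond. What remains is a six-membered ring that still holds the quaternary carbon.

So much for the drawing. Now the forecaster's reasoning. The forecaster reasoned that the stability of dinitrogen made the step strongly downhill, so the saddle point should come early. Both breaking bonds should then be only moderately stretched. The forecaster expected C9-N7 to be the longer of the two. It reasoned that radical character at C9 would spread over C2 and its double bond to N8. It judged the lone pair of N8 a weaker stabilisation for radical character at C1. The forecaster reasoned that the quaternary carbon interrupted conjugation in the product ring, so nothing extra should lower the barrier.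

I turn to the calculation now, and I fix the convention before any energy. Unless something else is named, an energy here is an electronic energy at ωB97M-V/def2-TZVP on geometries from B3LYP-D3(BJ)/def2-SVP in the gas phase, and a barrier is counted from the minimum at the reactant end of the path. I take the shape of the path first. The path runs in one stage. The step carries a -39.6 kcal/mol reaction energy in electronic energy between the minima at the two ends of the path at ωB97M-V/def2-TZVP//B3LYP-D3(BJ)/def2-SVP in the gas phase. How high is the climb? The calculation gives a barrier in electronic energy above the minimum at the reactant end of the path at ωB97M-V/def2-TZVP//B3LYP-D3(BJ)/def2-SVP in the gas phase that comes to 11.2 kcal/mol. The blind forecast of 30.0 kcal/mol for the barrier in electronic energy above the minimum at the reactant end of the path at ωB97M-V/def2-TZVP//B3LYP-D3(BJ)/def2-SVP in the gas phase lies 18.8 kcal/mol over the calculated value.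

Now I go to the geometry, one bond at a time. The optimised structures have C9-N7 measuring 1.51 Å at the reactant end of the path and C9-N7 measuring 1.88 Å at the transition state. The forecast of 2.10 Å for C9-N7 is 0.22 Å longer than the calculated value. I move to the second bridge bond. The same structures have N4-C1 measuring 1.51 Å at the reactant end of the path and N4-C1 measuring 1.77 Å at the transition state. The forecast of 1.95 Å for N4-C1 is 0.18 Å longer than the calculated value. Set side by side, C9-N7 at the transition state, 1.88 Å, is longer than N4-C1, 1.77 Å.

Charges and bond orders come next. Bond orders are Wiberg bond orders in the IAO basis and charges are IAO charges, at B3LYP-D3(BJ)/def2-SVP. I check the carbons of the breaking bonds first. The charges start with -0.09 e on C9 at the reactant end of the path and -0.13 e on C9 at the transition state. Next come 0.05 e on C1 at the reactant end of the path and 0.06 e on C1 at the transition state. The nitrogens get the same check. Here I find -0.11 e on N7 at the reactant end of the path and -0.07 e on N7 at the transition state. Beside them stand -0.08 e on N4 at the reactant end of the path and -0.04 e on N4 at the transition state.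

Now the bonds themselves. For the two breaking bonds I find a C9-N7 bond order of 0.55 and an N4-C1 bond order of 0.60. Between the nitrogens stands an N7-N4 bond order of 2.35. Around the ring come a C9-C2 bond order of 1.25, a C1-N8 bond order of 1.25 and an N8-C2 bond order of 1.59.

How far has each breaking bond come? C9-N7 has made 42% of its change in bond order, and N4-C1 has made 35% of its change in bond order. On average the two breaking bonds stand at 39% of their change in bond order.

Now the position of the saddle point. The blind forecast that the transition state would be early holds: the saddle point is early.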